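The bonds to be made and broken are read off by atom label from `C1CC1[N+:2](=[CH2:7])[O-:3].COC[C:9]#[CH:8]>>COC[C:9]1=[CH:8][O:3][N:2](C2CC2)[CH2:7]1`. As drawn, from left to right, this step is a 1,3-dipolar cycloaddition of a nitrone to an alkyne. C7-C9 and O3-C8 are the two new bonds on the product side. No bond is lost outright as drawn: C7-N2 drops to a single bond from the double bond of the nitrone, and C9-C8 drops to a double bond from the triple bond of the alkyne. The nitrone `[CH2:7]=[N+:2]([O-:3])C1CC1` has a formal positive charge on N2 and a formal negative charge on O3; its C7 is a methylene end doubly bonded to N2, and N2 also carries a cyclopropyl group. The alkyne `[CH:8]#[C:9]COC` is terminal: C8 carries a hydrogen, and C9 carries a methoxymethyl group. The product `COC[C:9]1=[CH:8][O:3][N:2](C2CC2)[CH2:7]1` is a neutral molecule with a five-membered ring made up of O3, N2, C7, C9 and C8. Within that ring, N2 and O3 are neighbours, C7 is a methylene unit between N2 and C9, and C8 is an alkene carbon bonded to O3. Electronic energies in the gas phase are used throughout; the two levels differ in how the energy is computed, not in the structures: the geometries are those of B3LYP-D3(BJ)/def2-SVP; each reaction energy is taken between the separate, relaxed molecules of the two sides. The reaction energy of this step is -51.5 kcal/mol at B3LYP-D3(BJ)/def2-SVP, -44.8 kcal/mol at B3LYP-D3(BJ)/def2-TZVP, a shift of +6.7 kcal/mol. In this class, with 416 steps counted, shifts run from +6.4 kcal/mol to +8.9 kcal/mol in eight cases of ten, with a median of +7.6 kcal/mol; this step is among those counted and lies inside that span. With a further step of this class in hand, the estimate of the reaction energy at B3LYP-D3(BJ)/def2-TZVP is the value at B3LYP-D3(BJ)/def2-SVP plus 7.6 kcal/mol; 1.3 kcal/mol is the margin, that span's farthest reach from its median; the margin is on the shift between the two levels alone, not on how accurate either level is. For this step the rule yields -51.5 kcal/mol plus 7.6 kcal/mol, that is -43.9 kcal/mol, against -44.8 kcal/mol at B3LYP-D3(BJ)/def2-TZVP, a gap of 0.9 kcal/mol, inside the margin.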